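Which groups sit on the reacting atoms? The reaction as drawn answers that: `COc1cccc[n:1]1.C1C[CH:4]([Br:6])C1>>COc1cccc[n+:1]1[CH:4]1CCC1.[Br-:6]`. N1 is the nitrogen of a six-membered ring, and the ring carbon beside it carries a methoxy group. C4 belongs to a four-membered ring and carries Br6 and one hydrogen. N1-C4 forms and C4-Br6 breaks, which leaves a formal positive charge on N1 and a bromide ion. The step drawn here, read from left to right, is a Menshutkin-type alkylation of an azine at nitrogen by an alkyl halide.

How high is the barrier of this step? A careful reader asks what that question means. Which kind of energy is meant, and from which zero is it counted? Does each further term move the number, and which way?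

The terms have to be stated before any number. Energies are given in electronic energy at ωB97M-V/def2-TZVP//B3LYP-D3(BJ)/ma-def2-SVP (with p functions on hydrogen) in a conductor-like polarizable continuum model of acetonitrile, unless something else is named, and a barrier is counted from the separated molecules; the geometries were optimised in that medium too. The bare count for the step is a barrier of 22.6 kcal/mol in electronic energy above the separated molecules at ωB97M-V/def2-TZVP//B3LYP-D3(BJ)/ma-def2-SVP (with p functions on hydrogen) in a conductor-like polarizable continuum model of acetonitrile.

What does zero-point energy do to it? The count with that term is a barrier of 22.4 kcal/mol in electronic energy with zero-point energy above the separated molecules at ωB97M-V/def2-TZVP//B3LYP-D3(BJ)/ma-def2-SVP (with p functions on hydrogen) in a conductor-like polarizable continuum model of acetonitrile. Enthalpy is the next question, and going from electronic energy to enthalpy at B3LYP-D3(BJ)/ma-def2-SVP (with p functions on hydrogen) in a conductor-like polarizable continuum model of acetonitrile moves the barrier, counted from the separated molecules, by 0.2 kcal/mol, which counts as about the same.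

Free energy has to be checked as well: the calculation arrives at a barrier of 33.1 kcal/mol in free energy (harmonic, 1 atm) above the separated molecules at ωB97M-V/def2-TZVP//B3LYP-D3(BJ)/ma-def2-SVP (with p functions on hydrogen) in a conductor-like polarizable continuum model of acetonitrile. What of the low modes? Their treatment brings a barrier of 34.8 kcal/mol in free energy (low modes after Grimme, 1 atm) above the separated molecules at ωB97M-V/def2-TZVP//B3LYP-D3(BJ)/ma-def2-SVP (with p functions on hydrogen) in a conductor-like polarizable continuum model of acetonitrile.

The standard state is still open. The standard state of a dissolved species is the pressure or concentration that its free energy is referred to. With the other standard state, the harmonic count is a barrier of 31.2 kcal/mol in free energy (harmonic, 1 M) above the separated molecules at ωB97M-V/def2-TZVP//B3LYP-D3(BJ)/ma-def2-SVP (with p functions on hydrogen) in a conductor-like polarizable continuum model of acetonitrile. The low-mode count is a barrier of 32.9 kcal/mol in free energy (low modes after Grimme, 1 M) above the separated molecules at ωB97M-V/def2-TZVP//B3LYP-D3(BJ)/ma-def2-SVP (with p functions on hydrogen) in a conductor-like polarizable continuum model of acetonitrile. For the last of these, going from electronic energy to free energy (low modes after Grimme, 1 M) at B3LYP-D3(BJ)/ma-def2-SVP (with p functions on hydrogen) in a conductor-like polarizable continuum model of acetonitrile raises the barrier, counted from the separated molecules, by 10.3 kcal/mol.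

Every count so far starts at the separated molecules. The two partners also form a complex at the reactant end of the path. From there the step has a barrier of 25.8 kcal/mol in electronic energy above the complex of the two partners at ωB97M-V/def2-TZVP//B3LYP-D3(BJ)/ma-def2-SVP (with p functions on hydrogen) in a conductor-like polarizable continuum model of acetonitrile. The free energy from the same minimum comes to a barrier of 25.3 kcal/mol in free energy (low modes after Grimme, 1 M) above the complex of the two partners at ωB97M-V/def2-TZVP//B3LYP-D3(BJ)/ma-def2-SVP (with p functions on hydrogen) in a conductor-like polarizable continuum model of acetonitrile.

How far apart do the two zeros lie? Counted from the complex of the two partners the barrier in electronic energy at B3LYP-D3(BJ)/ma-def2-SVP (with p functions on hydrogen) in a conductor-like polarizable continuum model of acetonitrile is 4.0 kcal/mol higher than counted from the separated molecules. One caution: in a basis of this size each partner borrows the other's basis functions once the two are close, which lowers the complex and the transition state by a few kcal/mol against the separated molecules (basis-set superposition).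

Where does the step lead? The path ends with a reaction energy in electronic energy between the minima at the two ends of the path at ωB97M-V/def2-TZVP//B3LYP-D3(BJ)/ma-def2-SVP (with p functions on hydrogen) in a conductor-like polarizable continuum model of acetonitrile that comes to -15.4 kcal/mol. The path also shows a reaction energy in electronic energy between the minima at the two ends of the path at B3LYP-D3(BJ)/ma-def2-SVP (with p functions on hydrogen) in a conductor-like polarizable continuum model of acetonitrile that comes to -19.0 kcal/mol.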